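To get from left to right in `N#C[C@@H:5]1[C:2](=O)[CH:9]=[C:8]1Oc1ccccc1>>N#C/[CH:5]=[C:8](/Oc1ccccc1)[CH:9]=[C:2]=O`, the one bond that has to be broken is C2-C5, and every other change lies on a bond already there: C2-C9, C8-C5 and C9-C8.

The step drawn here, read from left to right, is an electrocyclic ring opening of a cyclobutenone to a vinylketene.

In the reactant the four-membered ring runs C5, C2, C9, C8 and back to C5, and all four of its atoms are carbon. C2 is the carbonyl carbon, with its oxygen outside the ring, and it is joined to C5 on one side and to C9 on the other. C9 carries one hydrogen and is double-bonded to C8. C8 carries the phenoxy group through the ether oxygen, and its other ring neighbour is C5. C5 is the one stereocentre of the molecule: it carries one hydrogen and the cyano group, and it is the one ring carbon with four single bonds. The bond that breaks, C2-C5, therefore joins the carbonyl carbon to the carbon bearing the cyano group.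

C2-C5 breaks and the ring opens into a chain. C2-C9 rises to a double bond, C8-C5 rises to a double bond, and C9-C8 drops to a single bond. In the product, C2 now has two double bonds, one to its oxygen and one to C9, and C5 is a doubly bonded carbon that has lost its stereocentre. As drawn, the cyano group on the new C8-C5 double bond stands on the same side as C9 and across from the phenoxy group. The phenyl ring and the nitrile stay as drawn on both sides.

Barriers from the minimum at the reactant end of the path, in electronic energy, in the gas phase, on geometries optimised at B3LYP-D3(BJ)/def2-SVP.

-1.9 kcal/mol: by so much this step's barrier moves from B3LYP-D3(BJ)/def2-SVP, 18.1 kcal/mol, to B3LYP-D3(BJ)/def2-TZVP, 16.2 kcal/mol.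

Of its class 91 steps are computed alike: for them that move has a median of -1.4 kcal/mol, and eight of ten lie between -1.9 kcal/mol and -1.1 kcal/mol: this step lies at the lower edge of that span.

A next step of this class computed alike: its barrier at B3LYP-D3(BJ)/def2-SVP plus the class's median, give or take 0.5 kcal/mol, is what to expect at B3LYP-D3(BJ)/def2-TZVP: it held in eight of ten or more of these steps.

For this step too the sum came within the allowance: 16.7 kcal/mol, 0.5 kcal/mol from its barrier at B3LYP-D3(BJ)/def2-TZVP.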